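How does diazomethane add across an alkyne with an isopropyl group on one end, and which end of each molecule bonds to which?

Let us begin with the drawings, before thinking about any energy. One partner is `[CH2:9]=[N+:7]=[N-:6]`. Its chain has three heavy atoms: C9 at one end with its two hydrogens, N7 in the middle, and N6 at the other end with no group on it at all. The other partner is `CC(C)[C:2]#[CH:1]`. Its triple bond joins C1, which carries a single hydrogen, to C2, which carries the isopropyl group. The two alkyne carbons therefore look different, and the two ends of the chain look different as well.

That difference creates a fork. Two new bonds must form, and they can form in two ways. On one path C9 bonds to C2 and N6 bonds to C1. This is the path called substituted carbon at carbon: `[CH2:9]=[N+:7]=[N-:6].CC(C)[C:2]#[CH:1]>>CC(C)[C:2]1=[CH:1][N:6]=[N:7][CH2:9]1`. Its product is `CC(C)[C:2]1=[CH:1][N:6]=[N:7][CH2:9]1`, where the carbon bearing the isopropyl group sits next to the methylene carbon of the ring. On the other path C9 bonds to C1 and N6 bonds to C2. This is the path called substituted carbon at nitrogen: `[CH2:9]=[N+:7]=[N-:6].CC(C)[C:2]#[CH:1]>>CC(C)[C:2]1=[CH:1][CH2:9][N:7]=[N:6]1`. Its product is `CC(C)[C:2]1=[CH:1][CH2:9][N:7]=[N:6]1`, where the same carbon sits directly on a ring nitrogen. Each product ring has five atoms as drawn, and in each of them C9-N7 drops to a single bond and C1-C2 drops to a double bond. The two paths differ only in which atoms are joined.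

Now, what could someone foresee from the structures alone? A forecaster looked at this fork with no numbers in hand. The forecaster reasoned that C9 would be the nucleophilic end and would pair with the better electrophilic alkyne carbon. It expected the empty orbital to have its larger coefficient on C1, probably mistakenly, as an alkyl group usually puts a slightly larger one on the substituted carbon, C2. It reasoned that the alkyl group would polarise the alkyne against attack of C9 at C2, probably also mistakenly, as that group leaves C2 the more positive alkyne carbon. It also thought that C2 would be shielded by the branched isopropyl group. The forecaster expected that the substituted carbon at nitrogen path would have the lower barrier. The forecaster judged that the gap would be clear in direction, and that the shielding would outweigh a small electronic term.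

Unless something else is named, barriers are counted from the separated molecules and given in electronic energy, in the gas phase, at ωB97M-V/def2-TZVP//B3LYP-D3(BJ)/def2-SVP. On the direction: the blind forecast that the substituted carbon at nitrogen path would have the lower barrier holds: the barrier in electronic energy above the separated molecules at ωB97M-V/def2-TZVP//B3LYP-D3(BJ)/def2-SVP in the gas phase on the substituted carbon at carbon path, 18.3 kcal/mol, is higher than that on the substituted carbon at nitrogen path, 16.9 kcal/mol. The blind forecast of 3.0 kcal/mol for the gap by which the substituted carbon at nitrogen path would lie below the other, both barriers taken in electronic energy above the separated molecules at ωB97M-V/def2-TZVP//B3LYP-D3(BJ)/def2-SVP in the gas phase, came out 1.6 kcal/mol too large, which counts as a hit.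

Let us now walk along each path and look at its saddle point. Both transition states hold a ring of five atoms: C9, N7, N6 and the two alkyne carbons. One structure has lengths of 2.24 Å for C9-C2 and 2.33 Å for N6-C1 at the transition state of the substituted carbon at carbon path. Its rival has lengths of 2.24 Å for C9-C1 and 2.38 Å for N6-C2 at the transition state of the substituted carbon at nitrogen path. Match these labels against the drawings above: C9 meets C2 on one path and C1 on the other.

To say how far the bonds have come, we need one definition. By bond order is meant the Wiberg bond order in the IAO basis, at B3LYP-D3(BJ)/def2-SVP. With that in hand, the transition state is early in both paths. Setting the two saddle points side by side, the two paths are about the same in the mean share of their change in bond order that the two forming bonds have made and the synchronicity, all at the transition state.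

Each path ends at its own ring, and there the reaction energy in electronic energy between the separate, relaxed molecules of the two sides at ωB97M-V/def2-TZVP//B3LYP-D3(BJ)/def2-SVP in the gas phase on the substituted carbon at carbon path, -56.0 kcal/mol, is higher than that on the substituted carbon at nitrogen path, -57.9 kcal/mol.

Return now to the saddle points for the verdict. The barrier in electronic energy above the separated molecules at ωB97M-V/def2-TZVP//B3LYP-D3(BJ)/def2-SVP in the gas phase of the substituted carbon at nitrogen path lies 1.4 kcal/mol below that of the substituted carbon at carbon path. The substituted carbon at nitrogen path is favoured over the substituted carbon at carbon path, of the paths computed. For a second pair of numbers on the same two paths, the barrier in electronic energy above the separated molecules at B3LYP-D3(BJ)/def2-SVP in the gas phase on the substituted carbon at nitrogen path, 13.4 kcal/mol, is lower than that on the substituted carbon at carbon path, 14.9 kcal/mol.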